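`c1ccc(CC[C:9]#[CH:5])cc1.C[BH:3]C`

Look at what sits on the reacting atoms. C5 is the end of a triple bond and carries one hydrogen. C9, its partner in that triple bond, carries a chain of two methylene groups that ends in a phenyl ring. Boron B3 carries two methyl groups and the hydrogen H3, and nothing else. Here is the step as drawn, with the labels on the boron and the two alkyne carbons: `c1ccc(CC[C:9]#[CH:5])cc1.C[BH:3]C>>C[B:3](C)/[CH:5]=[CH:9]/CCc1ccccc1`. As drawn, from left to right, this step is a hydroboration of an alkyne by a free monomeric borane, boron and hydrogen adding to one side over four centres.

What must change? Read both sides and you see it: C5-B3 forms, C9-H3 forms and B3-H3 breaks, all in the same step. The triple bond between C5 and C9 is drawn double on the right.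

What should the barrier and the reaction energy be, judging by the structures alone? The forecaster judged the two methyl groups to be small. The forecaster reasoned that boron with two carbon substituents and an empty p orbital would be a strong electrophile. The forecaster pictured a pre-reaction complex with that empty orbital already interacting with the pi system. It reasoned that the barrier would mostly reflect the energy needed to bend the alkyne and partly break B3-H3. The forecaster expected the reaction to exchange a pi bond and a boron-hydrogen bond for two sigma bonds, one carbon-boron and one carbon-hydrogen. It thought both sigma bonds considerably stronger, and it expected a strongly exothermic step.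

How high is the saddle point in the calculation? The level is ωB97M-V/def2-TZVP//B3LYP-D3(BJ)/def2-SVP in the gas phase and the energies are given in electronic energy, unless something else is named; a barrier is counted from the complex of the two partners. The starting figure is a barrier in electronic energy above the complex of the two partners at ωB97M-V/def2-TZVP//B3LYP-D3(BJ)/def2-SVP in the gas phase that comes to 5.3 kcal/mol. The blind forecast of 8.0 kcal/mol for the barrier in electronic energy above the complex of the two partners at ωB97M-V/def2-TZVP//B3LYP-D3(BJ)/def2-SVP in the gas phase lies 2.7 kcal/mol over the calculated value.

Now let the vibrations count. The same saddle point then carries a barrier in electronic energy with zero-point energy above the complex of the two partners at ωB97M-V/def2-TZVP//B3LYP-D3(BJ)/def2-SVP in the gas phase that comes to 6.0 kcal/mol. The next kind of energy gives a barrier in enthalpy above the complex of the two partners at ωB97M-V/def2-TZVP//B3LYP-D3(BJ)/def2-SVP in the gas phase that comes to 4.8 kcal/mol. Then comes a barrier in free energy (harmonic, 1 atm) above the complex of the two partners at ωB97M-V/def2-TZVP//B3LYP-D3(BJ)/def2-SVP in the gas phase that comes to 8.0 kcal/mol. Another standard state brings a barrier in free energy (harmonic, 1 M) above the complex of the two partners at ωB97M-V/def2-TZVP//B3LYP-D3(BJ)/def2-SVP in the gas phase that comes to 8.0 kcal/mol.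

What does the treatment of low modes after Grimme do? It places each vibration's entropy between that of a harmonic oscillator and that of a free rotor, the softer the vibration the closer to the rotor. With that treatment you reach a barrier in free energy (low modes after Grimme, 1 atm) above the complex of the two partners at ωB97M-V/def2-TZVP//B3LYP-D3(BJ)/def2-SVP in the gas phase that comes to 7.4 kcal/mol. Its partner at the other standard state is a barrier in free energy (low modes after Grimme, 1 M) above the complex of the two partners at ωB97M-V/def2-TZVP//B3LYP-D3(BJ)/def2-SVP in the gas phase that comes to 7.4 kcal/mol.

And if you keep the geometries and change the functional? Keeping the structures of the saddle point and of the minima on both sides as B3LYP-D3(BJ)/def2-SVP gave them, the barrier in electronic energy above the complex of the two partners in the gas phase is 4.5 kcal/mol at B3LYP-D3(BJ)/def2-SVP, 6.5 kcal/mol at M06-2X/def2-TZVP, 0.7 kcal/mol at PBE0-D3(BJ)/def2-TZVP, 2.9 kcal/mol at ωB97X-D/def2-SVP and 5.3 kcal/mol at ωB97M-V/def2-TZVP. Now set each one against the level that produced the geometries. Going from B3LYP-D3(BJ)/def2-SVP to M06-2X/def2-TZVP//B3LYP-D3(BJ)/def2-SVP, in electronic energy in the gas phase, raises the barrier, counted from the complex of the two partners, by 2.0 kcal/mol. Going from B3LYP-D3(BJ)/def2-SVP to PBE0-D3(BJ)/def2-TZVP//B3LYP-D3(BJ)/def2-SVP, in electronic energy in the gas phase, lowers the barrier, counted from the complex of the two partners, by 3.8 kcal/mol. Going from B3LYP-D3(BJ)/def2-SVP to ωB97X-D/def2-SVP//B3LYP-D3(BJ)/def2-SVP, in electronic energy in the gas phase, lowers the barrier, counted from the complex of the two partners, by 1.6 kcal/mol.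

What does a continuum solvent do at the saddle point? Going from the gas phase to a conductor-like polarizable continuum model of acetonitrile at B3LYP-D3(BJ)/def2-SVP, in electronic energy, moves the barrier, counted from the complex of the two partners, by 0.6 kcal/mol, which counts as about the same. Going from the gas phase to the SMD (solvation model based on density) continuum model of acetonitrile at B3LYP-D3(BJ)/def2-SVP, in electronic energy, moves the barrier, counted from the complex of the two partners, by 0.7 kcal/mol, which counts as about the same. Going from the gas phase to a conductor-like polarizable continuum model of toluene at B3LYP-D3(BJ)/def2-SVP, in electronic energy, moves the barrier, counted from the complex of the two partners, by 0.3 kcal/mol, which counts as about the same. Going from the gas phase to the SMD (solvation model based on density) continuum model of toluene at B3LYP-D3(BJ)/def2-SVP, in electronic energy, moves the barrier, counted from the complex of the two partners, by 0.4 kcal/mol, which counts as about the same.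

Where does the step lead? The path ends with a reaction energy of -45.6 kcal/mol in electronic energy between the minima at the two ends of the path at ωB97M-V/def2-TZVP//B3LYP-D3(BJ)/def2-SVP in the gas phase. The same path shows a reaction energy of -48.6 kcal/mol in electronic energy between the minima at the two ends of the path at B3LYP-D3(BJ)/def2-SVP in the gas phase. The blind forecast of -36.0 kcal/mol for the reaction energy in electronic energy between the minima at the two ends of the path at ωB97M-V/def2-TZVP//B3LYP-D3(BJ)/def2-SVP in the gas phase lies 9.6 kcal/mol over the calculated value.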